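The forecaster had before it the two drawn molecules, the list of bonds that change, and the question; it had no geometry, no energy and no electronic quantity from the calculation. The reaction is `O[C:1](O)=[O:9].N/[CH:4]=[CH:2]\O>>N[C@@H:4]1[O:9][C:1](O)(O)[C@@H:2]1O`. As to the names used below, partner A is `N/[CH:4]=[CH:2]\O`, which bears C2 and C4, and partner B is `[O:9]=[C:1](O)O`, which bears C1 and O9. Read off the drawings, two bonds form, C1-C2 and O9-C4, and the four reacting atoms close a ring of four members that holds one oxygen atom. No bond is broken outright. C4 bears the amino group, C2 bears a hydroxyl group, and C1 bears two hydroxyl groups beside its double bond to O9.

From the substituents the forecaster reasoned that the amino group on C4 would push electron density onto C2. It thought that the hydroxyl group on C2 would act in the opposite sense, and it judged that the nitrogen lone pair should be the stronger of the two influences. The forecaster pictured C1 as an electrophilic carbon weakened by its two hydroxyl groups. The closure of a four-membered ring was expected to pass through a polar and uneven transition state. The forecaster concluded that C1-C2 should be the shorter of the two new contacts there, and it expected O9-C4 to be the longer, closing onto a carbon that would carry developing positive charge.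

On the height of the barrier the forecaster argued that three things should count against the reaction. The carbonyl partner was thought to be deactivated by its hydroxyl groups. The small ring was expected to be a costly product made from two stable double bonds. The charge separation at the saddle point would have no solvent to support it. The forecaster reasoned that a step so costly in energy should have a transition state like its product, with both new bonds expected to be developed.

The geometry comes first. The located saddle point has a single imaginary frequency of 395i cm-1, and it shows lengths of 1.64 Å for C1-C2 and 2.45 Å for O9-C4 at the transition state. For scale, the ring once closed has C1-C2 measuring 1.54 Å at the product end of the path and O9-C4 measuring 1.50 Å. On the course of the whole event, the path runs in one stage, and along the path O9-C4 lags behind C1-C2.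

How far each bond has come is a matter of electronic measures, for which the bond orders are of Wiberg's kind, in the IAO basis and the charges are IAO charges, at B3LYP-D3(BJ)/def2-SVP. By these measures C1-C2 stands at 80% of its change in bond order at the transition state, whereas O9-C4 stands at 9% of its change in bond order. The calculation further finds that on average the two forming bonds stand at 45% of their change in bond order. The motion across the saddle point is divided differently: of the stretching of the two forming bonds in the imaginary mode, O9-C4 makes up 72%. The charges speak to the polarity of the structure. According to the calculation, partner A has given up 0.62 e of charge at the transition state. Within the ring, the calculation gives a charge of -0.73 e on O9 at the transition state and a charge of 0.18 e on C4.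

For the energies a convention is needed: the level is ωB97M-V/def2-TZVP//B3LYP-D3(BJ)/def2-SVP in the gas phase and the energies are given in electronic energy, unless something else is named; a barrier is counted from the complex of the two partners. The calculation gives a barrier of 35.2 kcal/mol in electronic energy above the complex of the two partners at ωB97M-V/def2-TZVP//B3LYP-D3(BJ)/def2-SVP in the gas phase. Across the step, the calculation gives a reaction energy of 13.7 kcal/mol in electronic energy between the minima at the two ends of the path at ωB97M-V/def2-TZVP//B3LYP-D3(BJ)/def2-SVP in the gas phase.

The verdicts can then be taken item by item. On the carbon-carbon contact, the blind forecast of 1.95 Å for C1-C2 at the transition state came out 0.31 Å too long. On the carbon-oxygen contact, the forecast of 2.25 Å for O9-C4 came out 0.20 Å too short. On the energy, the blind forecast of 33.0 kcal/mol for the barrier in electronic energy above the complex of the two partners at ωB97M-V/def2-TZVP//B3LYP-D3(BJ)/def2-SVP in the gas phase came out 2.2 kcal/mol too low. On the position along the path, the blind forecast that the transition state would be late does not hold: this is a central transition state.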